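`CC(C)C[N:2]([CH:3]=[O:4])[Si:8](C)(C)C`

Look at the drawing with me and start at N2. Three groups sit on it: an isobutyl group, the trimethylsilyl group through Si8, and the formyl carbon C3. C3 carries one hydrogen and is doubly bonded to O4, and Si8 carries three methyl groups. Here is the reaction as drawn: `CC(C)C[N:2]([CH:3]=[O:4])[Si:8](C)(C)C>>CC(C)C/[N:2]=[CH:3]/[O:4][Si:8](C)(C)C`. As drawn, from left to right, this step is a 1,3-shift of a silyl group from nitrogen to oxygen. Read the two sides against each other and you see that Si8-O4 forms and Si8-N2 breaks. On the drawing, N2-C3 rises to a double bond and C3-O4 drops to a single bond.

What would you expect from these structures alone? The forecaster argued that silicon tolerated five neighbours well. It reasoned that the lone pair on O4 would approach Si8 and begin bonding before Si8-N2 released. The forecaster concluded that Si8-O4 should change before Si8-N2 along the path. The forecaster judged reactant and product comparable in stability, so the transition state should sit near the middle of the path. It expected a single saddle with no intermediate, and that would make one stage. It reasoned that the new silicon-oxygen bond would partly compensate for the weakened Si8-N2 bond. The forecaster thought this shift feasible under mild heating, and it guessed a barrier to suit.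

Now follow the reaction along its path with the calculation in hand. The level is B3LYP-D3(BJ)/def2-SVP in the gas phase and the energies are given in electronic energy, unless something else is named; a barrier is counted from the minimum at the reactant end of the path. Charges are IAO charges and bond orders are Wiberg bond orders in the IAO basis.

Take Si8-O4 and Si8-N2 now: at 2% of the stretch of the path in which the bonds change the electronic energy at B3LYP-D3(BJ)/def2-SVP in the gas phase is 8.7 kcal/mol above the minimum at the reactant end of the path, with Si8-O4 at 2.61 Å (bond order 0.07), Si8-N2 at 1.85 Å (0.71).

Where does the transition state lie? The transition state comes at 44% of the stretch of the path in which the bonds change. On the place of this saddle, the blind forecast that the transition state would be central holds: the two forming and breaking bonds have made 51% of their change in bond order at the transition state, on average: by that measure (under 40% early, over 60% late) it is central; where it lies on the way, in per cent of the stretch, is another measure.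

How high is that saddle? The calculation gives a barrier in electronic energy above the minimum at the reactant end of the path at ωB97M-V/def2-TZVP//B3LYP-D3(BJ)/def2-SVP in the gas phase that comes to 19.4 kcal/mol. On the path itself stands a barrier in electronic energy above the minimum at the reactant end of the path at B3LYP-D3(BJ)/def2-SVP in the gas phase that comes to 22.0 kcal/mol. The blind forecast of 25.0 kcal/mol for the barrier in electronic energy above the minimum at the reactant end of the path at B3LYP-D3(BJ)/def2-SVP in the gas phase came out 3.0 kcal/mol too high.

Do Si8-O4 and Si8-N2 change together or one after the other? Si8-O4 is half changed at 39% of the stretch of the path in which the bonds change, and Si8-N2 is half changed at 48% of that stretch. As for the sequence, the blind forecast that Si8-O4 would change before Si8-N2 along the path has the numbers leaning in its favour: they put Si8-O4 ahead, though not by enough on every measure for a firm call. The forecast that the path would run in one stage holds: along the path the bonds change in one stage.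

Go on along the path and look again at Si8-O4 and Si8-N2: at 49% of the stretch of the path in which the bonds change the electronic energy at B3LYP-D3(BJ)/def2-SVP in the gas phase is 21.8 kcal/mol above the minimum at the reactant end of the path, with Si8-O4 at 1.95 Å (bond order 0.46), Si8-N2 at 2.14 Å (0.38). At 49% of that stretch the path is not yet at its end: the energy there lies 17.2 kcal/mol above the minimum at the product end of the path. Next comes a reaction energy in electronic energy between the minima at the two ends of the path at B3LYP-D3(BJ)/def2-SVP in the gas phase that comes to 4.6 kcal/mol.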